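`COC[N:6]=[N+:2]=[N-:4].CC(=O)[C:3](C)=[CH2:5]>>COC[N:6]1[N:2]=[N:4][CH2:5][C@:3]1(C)C(C)=O`

`COC[N:6]=[N+:2]=[N-:4].C[C:3](CO)=[CH2:5]>>COC[N:6]1[N:2]=[N:4][CH2:5][C@:3]1(C)CO`

Taken from left to right as drawn, each of the two reactions is a 1,3-dipolar cycloaddition of an azide to an alkene.

Both reactions have the same azide on the left-hand side, a chain of three nitrogens, N6, N2 and N4, with a methoxymethyl group on N6. The other molecule on that side is in both cases an alkene with a double bond between C3 and a terminal methylene carbon, C5, and with a methyl group on C3. The remaining position on C3 is where the two differ: the acetyl member has an acetyl group there, joined through its carbonyl carbon, and the hydroxymethyl member has a hydroxymethyl group, joined through its methylene carbon. The right-hand side of each reaction is a single molecule, a five-membered ring of N6, N2, N4, C5 and C3. The bonds N6-C3 and N4-C5 are new on that side, and they close the ring. N6-N2 drops to a single bond, C3-C5 drops to a single bond, and the formal charges on N2 and N4 are gone. The changed group stands on C3 on both sides, directly on an atom whose bonds change.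

One definition serves both members: right-hand side less left-hand side, taken between the separate, relaxed molecules of the two sides; neither the kind of energy nor the medium changes: each number is an electronic reaction energy in the gas phase; structures are not part of the comparison: reactants and products are those optimised at B3LYP-D3(BJ)/def2-SVP for both levels; lower means further towards the negative; at 1.0 kcal/mol or less apart, two reaction energies are too close to call.

Taken at M06-2X/def2-TZVP, the reaction energy is -26.4 kcal/mol in the acetyl member's case and -32.4 kcal/mol in the hydroxymethyl member's; the hydroxymethyl member's reaction energy is the lower of the two, by 6.0 kcal/mol.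

At ωB97M-V/def2-TZVP the reaction energy of the acetyl member is -29.9 kcal/mol and that of the hydroxymethyl member -35.8 kcal/mol: the hydroxymethyl member is lower in reaction energy by 5.9 kcal/mol.

The hydroxymethyl member's reaction energy less the acetyl member's equals the energy of an exchange on paper, in which the hydroxymethyl member's reaction runs forwards and the acetyl member's backwards.

The acetyl member's reaction energy shifts by -3.5 kcal/mol between M06-2X/def2-TZVP and ωB97M-V/def2-TZVP; the hydroxymethyl member's shifts by -3.4 kcal/mol; the difference reads -6.0 kcal/mol at M06-2X/def2-TZVP and -5.9 kcal/mol at ωB97M-V/def2-TZVP and so changes by 0.1 kcal/mol.

For 837 counted pairs from 758 reactions of the class, by size, reaction energies shift by 3.3 kcal/mol in the median and differences change by 0.2 kcal/mol; eight in ten differences change by no more than 0.4 kcal/mol; 538 pairs can be ranked at M06-2X/def2-TZVP, and at ωB97M-V/def2-TZVP the ranking is unchanged in 514, reversed in none and lost, as too close, in 24; this pair is one of the pairs counted for the class.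

In the case of one more pair from this class, the difference at ωB97M-V/def2-TZVP can be put equal to the one at M06-2X/def2-TZVP, a rule that is off by 0.4 kcal/mol or less eight times out of ten; the lower member stays the lower in 514 of 538 pairs that can be ranked; single reaction energies are shifted at least twice as much, 3.3 kcal/mol against 0.2 kcal/mol in the median; what is measured is the change of level, not the error of either level.

For this pair the rule is off by 0.1 kcal/mol, a miss within the 0.4 kcal/mol that covers eight pairs in ten; at M06-2X/def2-TZVP as at ωB97M-V/def2-TZVP, the lower reaction energy belongs to the hydroxymethyl member.

How often such an estimate holds was counted on some computed cases of the class; for further cases it may hold less often.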